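The bonds to be made and broken in `C[C:9]([CH3:3])=[CH:8][CH-:10][N+:7]#[C:6]c1cccc(C#N)c1>>C[C:9](=[CH2:3])/[CH:8]=[CH:10]\[N:7]=[CH:6]\c1cccc(C#N)c1` are H3-C6, which forms, and H3-C3, which breaks. As drawn, from left to right, this step is a [1,6] shift of hydrogen from a methyl group, cis to the dipole on the far carbon of the vinyl group, to the nitrile carbon of a C-vinyl nitrile ylide, giving a 2-azatriene.

What sits at the reacting atoms in the reactant? H3 starts on C3, which belongs to one of the two methyl groups on C9. C9 is joined by a double bond to C8, and C8 carries one hydrogen and a single bond to C10. C10 bears one hydrogen and the formal negative charge, and it is bonded to N7, which bears the formal positive charge. N7 is triply bonded to C6, and C6 carries a phenyl ring with a cyano group meta to that link.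

Which bonds of the carbon and nitrogen chain change as drawn? C3-C9 rises to a double bond. C8-C10 rises to a double bond, with C9 and N7 cis across it as drawn. C9-C8 drops to a single bond. The triple bond between N7 and C6 is drawn as a double bond in the product.

What do the reacting atoms bear in the product? C6 now carries the former H3 and the phenyl ring, C3 is a terminal methylene end, and the molecule as a whole is neutral, with its formal charges gone.

Geometries from B3LYP-D3(BJ)/def2-SVP; on them electronic energies in the gas phase, barriers from the reactant at its lowest located minimum. 15.1 kcal/mol at B3LYP/def2-SVP, 12.5 kcal/mol at B3LYP-D3(BJ)/def2-SVP: this step's barrier moves by -2.6 kcal/mol between the two. Computed alike, 166 steps of its class show a median move of -1.9 kcal/mol; eight of ten of those steps lie between -3.2 kcal/mol and -0.7 kcal/mol: this step lies inside that span. For a next step computed alike, put the B3LYP-D3(BJ)/def2-SVP barrier at the B3LYP/def2-SVP barrier plus the class's median, allowance 1.3 kcal/mol: among the steps counted the allowance covered eight of ten or more. Left as it stands, this step's 15.1 kcal/mol at B3LYP/def2-SVP lies 2.6 kcal/mol from its barrier at B3LYP-D3(BJ)/def2-SVP; the sum comes to 13.2 kcal/mol with the median, 0.7 kcal/mol away: within the allowance. This step belongs to the 166 steps counted.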